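At the reactant end of the path, every bond still stands as drawn on the left: `C[C:5]#[N+:4][CH2-:3].CS[C:2](C)=[CH2:8]>>CS[C@:2]1(C)[C:5](C)=[N:4][CH2:3][CH2:8]1`. As drawn, from left to right, this step is a 1,3-dipolar cycloaddition of a nitrile ylide to an alkene.

Read the atoms one by one. In `[CH2-:3][N+:4]#[C:5]C`, C3 is a methylene end bearing the minus sign, and it is bonded to N4, which bears the plus sign. N4 is triple-bonded to C5, and C5 carries a methyl group. In `[CH2:8]=[C:2](C)SC`, C2 carries a methyl group and a methylthio group, and a double bond joins it to the methylene carbon C8. The sulfur stays on C2 on both sides of the arrow.

The bonds are followed by their orders: the bond orders are of Wiberg's kind, in the IAO basis. Comparing the two sides of the arrow, two bonds form, C5-C2 and C3-C8. C2-C8 drops to a single bond. On the alkene side, C2 is the substituted carbon and C8 the unsubstituted one, so the methylene end C3 meets the methylene end C8, and C5 meets the carbon with the sulfur. In the product, C2 is bonded to sulfur, a methyl carbon, C5 and C8. The product holds a five-membered ring, and that ring contains a carbon-nitrogen double bond.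

Energies are given in electronic energy at B3LYP-D3(BJ)/def2-SVP in the gas phase, unless something else is named, and a barrier is counted from the complex of the two partners. Where do C5, C2, C3 and C8 stand on the climb, and how high is the energy at that place? In the calculation, at 25% of the stretch of the path in which the bonds change the electronic energy at B3LYP-D3(BJ)/def2-SVP in the gas phase is 9.3 kcal/mol above the complex of the two partners, with C5-C2 at 2.56 Å (bond order 0.11), C3-C8 at 2.69 Å (0.13).

Where does the transition state lie? The transition state lies at 38% of the stretch of the path in which the bonds change.

How high is that transition state? The climb comes out as a barrier in electronic energy above the complex of the two partners at B3LYP-D3(BJ)/def2-SVP in the gas phase that comes to 10.3 kcal/mol. Beside it stands a barrier in electronic energy above the complex of the two partners at ωB97M-V/def2-TZVP//B3LYP-D3(BJ)/def2-SVP in the gas phase that comes to 11.3 kcal/mol.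

How far have the changing bonds come at the transition state? Judged by how far the bond changes have come at the transition state, 23% on average (under 40% early, over 60% late), the transition state is early; the per cent of the stretch says where it lies on the way, which is another measure. Along the path the bonds change in one stage.

What has become of C5-C2 and C3-C8 on the other side of the transition state? The calculation finds that at 74% of the stretch of the path in which the bonds change the electronic energy at B3LYP-D3(BJ)/def2-SVP in the gas phase is 14.7 kcal/mol below the complex of the two partners, with C5-C2 at 2.04 Å (bond order 0.68), C3-C8 at 1.94 Å (0.81). At 74% of that stretch the path is not yet at its end: the energy there lies 48.1 kcal/mol above the minimum at the product end of the path. For the whole step, the calculation gives a reaction energy in electronic energy between the minima at the two ends of the path at B3LYP-D3(BJ)/def2-SVP in the gas phase that comes to -62.8 kcal/mol. B3LYP-D3(BJ)/def2-SVP puts this step's reaction energy too high: on the same geometries ωB97M-V/def2-TZVP gives -71.3 kcal/mol.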